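The ethoxy member: `CCO[C:4](=[CH2:1])[CH2:3][S:9][C:8]#[N:7]>>CCO[C:4]([CH2:1][N:7]=[C:8]=[S:9])=[CH2:3]`. The formyl member: `O=C[C:4](=[CH2:1])[CH2:3][S:9][C:8]#[N:7]>>O=C[C:4]([CH2:1][N:7]=[C:8]=[S:9])=[CH2:3]`. Read from left to right, both reactions drawn here are of one class: each is a [3,3]-sigmatropic rearrangement of an allylic cyanate or thiocyanate to an isocyanate or isothiocyanate.

The single change between the two structures is the group on C4: an ethoxy group, attached through its oxygen, in the ethoxy member, and a formyl group, attached through its carbon, in the formyl member. The rest is common to both. C4 carries the terminal methylene C1 by a double bond and the methylene C3 by a single bond; C3 carries S9, S9 is bonded to C8, and C8 is triply bonded to N7. In both members N7-C1 forms and S9-C3 breaks. C3-C4 rises to a double bond, C4-C1 drops to a single bond, C8-S9 rises to a double bond, and N7-C8 goes from triple to double. The changed group sits on C4, the central carbon of the allylic unit, next to both C1 and C3; C4 itself neither forms nor breaks a bond. Each product is an allylic isothiocyanate, with N7 on C1 and C3 as the terminal methylene.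

Both levels use one set of geometries, optimised at B3LYP-D3(BJ)/def2-SVP; electronic energy and the gas phase apply to every barrier here; no lower barrier is named where the two lie within 1.0 kcal/mol; the zero of both barriers is the reactant at its lowest located minimum. For the ethoxy member the barrier at B3LYP-D3(BJ)/def2-SVP is 22.6 kcal/mol, for the formyl member it is 20.1 kcal/mol: the two lie 2.5 kcal/mol apart, and the formyl member has the lower barrier. The ethoxy member comes to a barrier of 23.2 kcal/mol at B3LYP-D3(BJ)/def2-TZVP, the formyl member to one of 21.3 kcal/mol; the formyl member's is the lower by 1.9 kcal/mol. Between B3LYP-D3(BJ)/def2-SVP and B3LYP-D3(BJ)/def2-TZVP the two barriers move by +0.6 kcal/mol (the ethoxy member) and +1.2 kcal/mol (the formyl member); the gap between the two, counted as the formyl member's barrier less the ethoxy member's, changes from -2.5 kcal/mol to -1.9 kcal/mol, by 0.6 kcal/mol. With 206 pairs of 148 reactions of this class counted, the sizes of the moves have these medians: 2.0 kcal/mol for a barrier, 0.4 kcal/mol for a gap; for eight of ten gaps the move is 0.7 kcal/mol or less; 141 of the pairs have a gap that is called at B3LYP-D3(BJ)/def2-SVP: at B3LYP-D3(BJ)/def2-TZVP the order is kept in 134 of these, turned round in none and too close to call in 7; this pair is one of those counted. When a further pair of the class is taken up, the gap at B3LYP-D3(BJ)/def2-SVP carries over to B3LYP-D3(BJ)/def2-TZVP as it is, within 0.7 kcal/mol in eight cases of ten; against a gap's 0.4 kcal/mol, a barrier's own median move is 2.0 kcal/mol: twice as much or more; these numbers are on the change of level alone, not on how true either level is. Worked on this pair: a move of 0.6 kcal/mol, within the allowance of 0.7 kcal/mol; the order of the two holds, with the formyl member the lower at B3LYP-D3(BJ)/def2-SVP as at B3LYP-D3(BJ)/def2-TZVP.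

How often such an estimate holds was counted on some computed cases of the class; for further cases it may hold less often.

On the same geometries the more reliable ωB97M-V/def2-TZVP gives barriers of 31.6 kcal/mol for the ethoxy member and 27.9 kcal/mol for the formyl member.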